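In the reactant `CNC(=O)/[CH:6]=[CH:2]/[O:9][CH2:8]/[CH:7]=[CH:3]/C`, the ether oxygen O9 joins two unsaturated carbon chains. On one side O9 sits on C2, which carries one hydrogen and is double-bonded to C6. C6 carries the methylamide group, so the amide carbonyl is attached directly to this alkene. On the other side O9 sits on the methylene carbon C8, which is joined to C7. C7 is double-bonded to C3, and C3 bears the methyl group. The C6-C2 and C7-C3 double bonds are both drawn trans. The reactant is therefore an allyl vinyl ether: C6, C2, O9, C8, C7 and C3 form an open chain, with an alkene at each end and O9-C8 as the middle bond.

The product is `CNC(=O)[C@H:6]([C@@H:3](C)[CH:7]=[CH2:8])[CH:2]=[O:9]`, an isomer of the reactant, so no atom enters or leaves. The step is a Claisen rearrangement. The two ends of the chain have become bonded: C6-C3 forms, and O9-C8 breaks. C2-O9 rises to a double bond, which makes C2 an aldehyde carbon with O9 as its oxygen. C8-C7 rises to a double bond, which leaves a terminal vinyl group on C3. C6-C2 drops to a single bond, and C7-C3 drops to a single bond. C6 now bears the amide group, the aldehyde carbon, C3 and one hydrogen. C3 bears the methyl group, the vinyl group, C6 and one hydrogen. Each of these two carbons is a stereocentre in the product. At the transition state the reacting atoms form a ring of six atoms, a chair, with the amide carbonyl s-cis to the reacting C6-C2 double bond.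

Energies are electronic, at B3LYP-D3(BJ)/def2-SVP; the barrier is counted from the minimum at the reactant end of the path; each number in a solvent rests on single points at the gas-phase geometries and is set against the gas phase; 0.5 kcal/mol or less counts as about the same. For this rearrangement the calculation gives a barrier of 25.9 kcal/mol in the gas phase. The saddle point is the chair at which C6-C3 forms and O9-C8 breaks in the same step. In the conductor-like model acetonitrile lowers the barrier by 1.3 kcal/mol and toluene lowers it by 0.6 kcal/mol. In SMD acetonitrile lowers the barrier by 0.6 kcal/mol and toluene lowers it by 0.1 kcal/mol: the second counts as about the same as in the gas phase. Between the conductor-like model and SMD the barrier differs most for acetonitrile: by 0.7 kcal/mol, SMD's being the higher. Charges are IAO charges. The labelled atoms are the atoms of the chain as drawn, C6, C2, O9, C8, C7 and C3, and at them C6-C3 forms, O9-C8 breaks, C2-O9 rises to a double bond, C8-C7 rises to a double bond, C6-C2 drops to a single bond and C7-C3 drops to a single bond. Signs aside, the labelled atoms bear 0.17 e more charge at the transition state than at the reactant end of the path. Take 100 steps computed alike whose labelled atoms bear over 0.10 e more charge, signs aside, at the transition state: acetonitrile in the conductor-like model lowers the barrier in 64 of them, leaves it about the same in 20 and raises it in 16; this step is among the 64 with the lower barrier; in SMD acetonitrile lowers this step's barrier.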